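On seeing the two structures, the forecaster thought of a ring closure in which a three-atom unit adds across a triple bond in a single event. The starting points can be read off the drawing: partner A is `[CH:3]#[N+:1][CH2-:4]`, which bears N1, C3 and C4, and partner B is `C[C:5]#[C:8]OC`, which bears C5 and C8. In partner A the nitrogen N1 carries a formal positive charge and sits between C3, which bears one hydrogen, and C4, a methylene carbon with a formal negative charge. In partner B the triple bond joins C5, which bears a methyl group, to C8, which bears the methoxy group. The whole change is `[CH:3]#[N+:1][CH2-:4].CO[C:8]#[C:5]C>>CO[C:8]1=[C:5](C)[CH:3]=[N:1][CH2:4]1`. C3-C5 forms and C4-C8 forms, and the product `COC1=C(C)C=NC1` is a five-membered ring.

The forecaster reasoned that C4 would be the nucleophilic end of partner A and that C3 would be its electrophilic end, which is probably mistaken, since in a simple nitrile ylide such as this the nucleophilic end is usually the nitrile carbon, C3. It reasoned that the methoxy oxygen would push its lone pair into the triple bond, so that C5 would become rich in electrons and C8 would be left relatively positive. To the forecaster the two new contacts should therefore pair in a complementary way. For the height of the climb, the forecaster argued that partner A would already be strongly nucleophilic, so that an alkyne enriched by oxygen should be a poor match in orbital energies. It expected this to push the barrier up somewhat, yet it expected the barrier to stay low since the forecaster judged partner A to be very reactive and the complex of the two partners to be shallow. On the geometry, the forecaster expected C4-C8 to be the shorter contact at the saddle point, since it would join what the forecaster took for the most nucleophilic atom to the most electrophilic one. C3-C5 was expected to be the longer one, in part because the forecaster thought the methyl group on C5 would get in the way and in part because C3 should change its hybridisation late. Both contacts should then be long against the final single bonds, and the forecaster concluded that the saddle point would lie early on the path.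

The geometry comes first in the calculation. The optimised saddle point, which has a single imaginary frequency of 408i cm-1, shows C3-C5 at 2.58 Å at the transition state. For this contact, the forecast of 2.45 Å for C3-C5 came out 0.13 Å too short, which counts as a hit. The second contact of the same structure is C4-C8 at 2.34 Å. The forecast of 2.20 Å for C4-C8 came out 0.14 Å too short, which counts as a hit. For scale, the ring that results has C3-C5 at 1.47 Å at the product end of the path and C4-C8 at 1.51 Å.

How high is the climb to this structure? A convention is needed before any energy is quoted: unless something else is named, an energy here is an electronic energy at ωB97M-V/def2-TZVP on geometries from B3LYP-D3(BJ)/def2-SVP in the gas phase, and a barrier is counted from the complex of the two partners. The value depends on the functional and basis set chosen for the single point: keeping the structures of the saddle point and of the minima on both sides as B3LYP-D3(BJ)/def2-SVP gave them, the barrier in electronic energy above the complex of the two partners in the gas phase is 13.5 kcal/mol at B3LYP-D3(BJ)/def2-SVP, 11.9 kcal/mol at B3LYP-D3(BJ)/6-31G(d), 13.4 kcal/mol at M06-2X/6-311+G(d,p), 12.5 kcal/mol at PBE0-D3(BJ)/def2-SVP and 13.9 kcal/mol at ωB97M-V/def2-TZVP. As to the height, the blind forecast of 12.0 kcal/mol for the barrier in electronic energy above the complex of the two partners at ωB97M-V/def2-TZVP//B3LYP-D3(BJ)/def2-SVP in the gas phase came out 1.9 kcal/mol too low, which counts as a hit. Beyond the saddle point, the calculation finds a reaction energy of -99.0 kcal/mol in electronic energy between the minima at the two ends of the path at ωB97M-V/def2-TZVP//B3LYP-D3(BJ)/def2-SVP in the gas phase.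

What remains is the place of the saddle point along the path, and this is a matter of bond orders. One definition applies throughout: by bond order is meant the Wiberg bond order in the IAO basis, by charge the IAO charge, at B3LYP-D3(BJ)/def2-SVP. In the computed structure C3-C5 has covered 16% of the way to its product bond order at the transition state, and C4-C8 has covered 21% of the way to its product bond order. The bonds already present in the two partners appear as C5-C8 with a bond order of 2.49 and N1-C4 with a bond order of 1.47. In the mean, on average the two forming bonds stand at 19% of their change in bond order. Regarding the course of the path, along the path the bonds change in one stage. On the position of the saddle point, the blind forecast that the transition state would be early holds: this is an early transition state.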